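`C/[N:6]=[N+:9](/C)[O-:1].COC(=O)[CH:7]=[CH2:8]`

Five atoms make up the ring of the reacting atoms at the saddle point of this step: N6, N9 and O1 of `C/[N:6]=[N+:9](/C)[O-:1]`, with C7 and C8 of `[CH2:8]=[CH:7]C(=O)OC`. In `C/[N:6]=[N+:9](/C)[O-:1]` each nitrogen carries a methyl group, N9 bears the formal positive charge and O1, joined to N9, bears the formal negative charge. In `[CH2:8]=[CH:7]C(=O)OC` the ester group stands on C7, and C8 is the methylene end. The new bonds are N6-C7 and O1-C8. N6-N9 drops to a single bond, and C7-C8 drops to a single bond. The product `COC(=O)[C@H:7]1[CH2:8][O:1][N:9](C)[N:6]1C` is a ring of five atoms, with the ester group on C7 and a methyl group on each nitrogen. This transition state is exo, with the ester carbonyl group s-cis to the reacting C7-C8 double bond.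

How high is the barrier of this step, what does the step release or cost overall, and how far do these numbers differ from level to level? The level is B3LYP-D3(BJ)/def2-SVP in the gas phase and the energies are given in electronic energy, unless something else is named; a barrier is counted from the separated molecules. The saddle point and the minima on both sides were optimised at B3LYP-D3(BJ)/def2-SVP, and every other level named below is a single point on those geometries. The calculation assigns the step a barrier in electronic energy above the separated molecules at B3LYP-D3(BJ)/def2-SVP in the gas phase that comes to 19.9 kcal/mol. The balance of the step is a reaction energy in electronic energy between the separate, relaxed molecules of the two sides at B3LYP-D3(BJ)/def2-SVP in the gas phase that comes to -11.6 kcal/mol.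

From here on the atoms stay where the optimisation left them, and only the level of the energy is new. The first single point assigns the step a barrier in electronic energy above the separated molecules at B3LYP/6-31G(d)//B3LYP-D3(BJ)/def2-SVP in the gas phase that comes to 27.1 kcal/mol. In electronic energy in the gas phase, the change from B3LYP-D3(BJ)/def2-SVP to B3LYP/6-31G(d)//B3LYP-D3(BJ)/def2-SVP raises the barrier, counted from the separated molecules, by 7.2 kcal/mol. The closed ring then stands at a reaction energy in electronic energy between the separate, relaxed molecules of the two sides at B3LYP/6-31G(d)//B3LYP-D3(BJ)/def2-SVP in the gas phase that comes to -5.3 kcal/mol.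

The next single point uses another functional. The step now carries a barrier in electronic energy above the separated molecules at PBE0-D3(BJ)/def2-SVP//B3LYP-D3(BJ)/def2-SVP in the gas phase that comes to 18.9 kcal/mol. Its balance is a reaction energy in electronic energy between the separate, relaxed molecules of the two sides at PBE0-D3(BJ)/def2-SVP//B3LYP-D3(BJ)/def2-SVP in the gas phase that comes to -17.5 kcal/mol.

The remaining two single points share one method and differ in basis set. The first of them gives the step a barrier in electronic energy above the separated molecules at M06-2X/6-311+G(d,p)//B3LYP-D3(BJ)/def2-SVP in the gas phase that comes to 22.7 kcal/mol. In electronic energy in the gas phase, the change from B3LYP-D3(BJ)/def2-SVP to M06-2X/6-311+G(d,p)//B3LYP-D3(BJ)/def2-SVP raises the barrier, counted from the separated molecules, by 2.7 kcal/mol. The balance of the step comes out as a reaction energy in electronic energy between the separate, relaxed molecules of the two sides at M06-2X/6-311+G(d,p)//B3LYP-D3(BJ)/def2-SVP in the gas phase that comes to -16.4 kcal/mol. The last single point assigns the step a barrier in electronic energy above the separated molecules at M06-2X/def2-TZVP//B3LYP-D3(BJ)/def2-SVP in the gas phase that comes to 24.5 kcal/mol. For the closed ring it gives a reaction energy in electronic energy between the separate, relaxed molecules of the two sides at M06-2X/def2-TZVP//B3LYP-D3(BJ)/def2-SVP in the gas phase that comes to -14.6 kcal/mol. In electronic energy in the gas phase, the change from B3LYP-D3(BJ)/def2-SVP to M06-2X/def2-TZVP//B3LYP-D3(BJ)/def2-SVP raises the barrier, counted from the separated molecules, by 4.6 kcal/mol.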